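A: What has to happen to the bonds in `CC(C)(C)O[C@H:5]1[C:3](C)=[C:6](C)[C:1]1=O>>CC(C)(C)O/[CH:5]=[C:3](/C)[C:6](C)=[C:1]=O`, and what does that cost?

B: Start with the bond that goes: C1-C5 breaks. The reactant holds a four-membered ring, and that break opens it. Now read the rest across the two drawings. C1-C6 rises to a double bond, C3-C5 rises to a double bond, and C6-C3 drops to a single bond.

As drawn, from left to right, this step is an electrocyclic ring opening of a cyclobutenone to a vinylketene.

Look next at the groups on those atoms. C5 carries a hydrogen and, through oxygen, the tert-butoxy group. C3 and C6 each carry a methyl group. C1 carries the carbonyl oxygen, and in the product it is doubly bonded to that oxygen and to C6.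

Several questions stand open before any energy comes in. How long is C1-C5 at the saddle point? How far has that bond gone there? Do the neighbouring bonds change along with it, or does the path fall into separate parts? Where between reactant and product does the saddle point lie? And does charge collect on either end of the breaking bond?

Take the geometry now. The optimised structures have a C1-C5 distance of 1.57 Å at the reactant end of the path and a C1-C5 distance of 2.16 Å at the transition state. For the bonds themselves, the charges are IAO charges and the bond orders are of Wiberg's kind, in the IAO basis, at B3LYP-D3(BJ)/def2-SVP. The breaking bond shows a C1-C5 bond order of 0.39 at the transition state. Around the ring stand a C1-C6 bond order of 1.35, a C3-C5 bond order of 1.29 and a C6-C3 bond order of 1.33. C1-C5 stands at 60% of its change in bond order, and the transition state is central. Taking the whole path, along the path the bonds change in one stage.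

What about the two ends of the breaking bond? The carbonyl carbon has 0.34 e on C1 at the reactant end of the path and 0.36 e on C1 at the transition state. The other end has 0.04 e on C5 at the reactant end of the path and -0.03 e on C5 at the transition state.

Then the cost. Energies are given in electronic energy at ωB97X-D/def2-TZVP//B3LYP-D3(BJ)/def2-SVP in the gas phase, unless something else is named, and a barrier is counted from the reactant at its lowest located minimum. The climb from the closed ring to the saddle point comes out as a 40.3 kcal/mol barrier at ωB97X-D/def2-TZVP//B3LYP-D3(BJ)/def2-SVP in the gas phase, in electronic energy, above the reactant at its lowest located minimum. And with a solvent model around the molecule? The barrier, counted from the reactant at its lowest located minimum, rises by 1.5 kcal/mol on the way from the gas phase into the SMD (solvation model based on density) continuum model of acetonitrile, at B3LYP-D3(BJ)/def2-SVP, in electronic energy. Where does the step end? The open chain closes the account with a 4.0 kcal/mol reaction energy at ωB97X-D/def2-TZVP//B3LYP-D3(BJ)/def2-SVP in the gas phase, in electronic energy, between the reactant and the product, each at its lowest located minimum.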